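`CC(=O)c1ccc([C@H:8]([O:2][C:5](C)=[O:3])[CH3:9])cc1`

I start with the drawing. C8 carries the ester oxygen O2, an aryl ring and the methyl carbon C9. The ring has an acetyl group para to C8. O2 is joined to C5, and C5 bears the carbonyl oxygen O3 and a methyl group. C9 bears H9. I write the step down: `CC(=O)c1ccc([C@H:8]([O:2][C:5](C)=[O:3])[CH3:9])cc1>>C[C:5]([OH:3])=[O:2].CC(=O)c1ccc([CH:8]=[CH2:9])cc1`. The step drawn here, read from left to right, is an ester pyrolysis (syn elimination of an acid from a carboxylic or carbonic ester).

Now I trace the changes. H9-O3 forms. H9-C9 breaks. C8-O2 breaks. C9-C8 rises to a double bond. O2-C5 rises to a double bond, and C5-O3 drops to a single bond. At the transition state the reacting atoms form a ring of six atoms. One molecule goes in and two come out.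

What should the climb cost? The forecaster reasoned that C8 would become partly positive as its bond to O2 broke. The forecaster judged that the aryl ring would stabilise that charge and lower the barrier. It thought the para acetyl group would counteract this slightly, and that the benzylic effect would dominate.

And the balance of the step? The forecaster reasoned that a carbon-oxygen bond and a carbon-hydrogen bond would be traded for an oxygen-hydrogen bond and a carbon-carbon pi bond. It expected conjugation of the new pi bond with the ring to help. It still expected the step to be endothermic.

I fix the convention now: unless something else is named, an energy here is an electronic energy at ωB97M-V/def2-TZVP on geometries from B3LYP-D3(BJ)/def2-SVP in the gas phase and a barrier is counted from the reactant at its lowest located minimum. The calculation finds a barrier that comes to 50.3 kcal/mol in electronic energy above the reactant at its lowest located minimum at ωB97M-V/def2-TZVP//B3LYP-D3(BJ)/def2-SVP in the gas phase. The blind forecast of 42.0 kcal/mol for the barrier in electronic energy above the reactant at its lowest located minimum at ωB97M-V/def2-TZVP//B3LYP-D3(BJ)/def2-SVP in the gas phase proved 8.3 kcal/mol too low.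

That bare figure is my base. I add the zero-point term and get a barrier that comes to 45.9 kcal/mol in electronic energy with zero-point energy above the reactant at its lowest located minimum at ωB97M-V/def2-TZVP//B3LYP-D3(BJ)/def2-SVP in the gas phase. Enthalpy is the next stop, with a barrier that comes to 45.9 kcal/mol in enthalpy above the reactant at its lowest located minimum at ωB97M-V/def2-TZVP//B3LYP-D3(BJ)/def2-SVP in the gas phase.

The next quantity is the difference between the transition state and the reactant with heat and entropy both counted, and it is the quantity that enters the rate constant. With every mode harmonic I reach a barrier that comes to 45.0 kcal/mol in free energy (harmonic, 1 atm) above the reactant at its lowest located minimum at ωB97M-V/def2-TZVP//B3LYP-D3(BJ)/def2-SVP in the gas phase. Treating the low modes after Grimme, I reach a barrier that comes to 45.7 kcal/mol in free energy (low modes after Grimme, 1 atm) above the reactant at its lowest located minimum at ωB97M-V/def2-TZVP//B3LYP-D3(BJ)/def2-SVP in the gas phase.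

The standard state comes next. The harmonic treatment gives a barrier that comes to 45.0 kcal/mol in free energy (harmonic, 1 M) above the reactant at its lowest located minimum at ωB97M-V/def2-TZVP//B3LYP-D3(BJ)/def2-SVP in the gas phase. The Grimme treatment gives a barrier that comes to 45.7 kcal/mol in free energy (low modes after Grimme, 1 M) above the reactant at its lowest located minimum at ωB97M-V/def2-TZVP//B3LYP-D3(BJ)/def2-SVP in the gas phase.

Then the zero of the count. The minimum at the reactant end of the path is a starting point of its own. From there I have a barrier that comes to 47.1 kcal/mol in electronic energy above the minimum at the reactant end of the path at ωB97M-V/def2-TZVP//B3LYP-D3(BJ)/def2-SVP in the gas phase.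

Where does the step lead? I note a reaction energy of 8.3 kcal/mol in electronic energy between the minima at the two ends of the path at B3LYP-D3(BJ)/def2-SVP in the gas phase. I also note a reaction energy of 9.1 kcal/mol in electronic energy between the minima at the two ends of the path at ωB97M-V/def2-TZVP//B3LYP-D3(BJ)/def2-SVP in the gas phase. The calculation adds a reaction energy of 18.1 kcal/mol in electronic energy between the separate, relaxed molecules of the two sides at ωB97M-V/def2-TZVP//B3LYP-D3(BJ)/def2-SVP in the gas phase. The blind forecast of 12.0 kcal/mol for the reaction energy in electronic energy between the separate, relaxed molecules of the two sides at ωB97M-V/def2-TZVP//B3LYP-D3(BJ)/def2-SVP in the gas phase proved 6.1 kcal/mol too low.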